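As drawn, the diene `Cl[C:4]1=[CH:3][CH:6]=[CH:7]C1` is a five-membered ring that carries a chlorine on C4, one end of the four-carbon unit C4, C3, C6 and C7; the other end, C7, bears only hydrogen. Its partner `[CH2:9]=[C:8](Cl)C=O` has a chlorine and an aldehyde group on C8, while C9 is a plain methylene end. C4-C8 forms and C7-C9 forms in the same step. C4-C3 drops to a single bond, C6-C7 drops to a single bond, C8-C9 drops to a single bond, and C3-C6 rises to a double bond. The product `O=C[C@@]1(Cl)C[C@@H]2C=C[C@@]1(Cl)C2` is bicyclic, with the two chlorines on neighbouring carbons. The saddle point considered is the exo one with the aldehyde s-cis, its reacting atoms forming a ring of six.

The forecaster reasoned that the aldehyde group and the chlorine on C8 should make the alkene a good acceptor. It reasoned further that joining two substituted carbons through C4-C8 would cost energy beyond that of an unsubstituted parent pair, and that the exo arrangement would forgo a stabilising contact with the carbonyl group. For the reaction energy, the forecaster argued that turning two pi bonds into two sigma bonds would release much energy, and that the neighbouring chlorines and the aldehyde's lost conjugation would take some of it back.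

A convention comes before any energy: what follows is electronic energy at ωB97M-V/def2-TZVP on geometries from B3LYP-D3(BJ)/def2-SVP in the gas phase wherever nothing else is named, with each barrier counted from the separated molecules. For this saddle point the calculation finds an 11.2 kcal/mol barrier in electronic energy above the separated molecules at ωB97M-V/def2-TZVP//B3LYP-D3(BJ)/def2-SVP in the gas phase. On the height of the climb, the blind forecast of 23.0 kcal/mol for the barrier in electronic energy above the separated molecules at ωB97M-V/def2-TZVP//B3LYP-D3(BJ)/def2-SVP in the gas phase came out 11.8 kcal/mol too high. The product side lies at a reaction energy of -31.8 kcal/mol in electronic energy between the separate, relaxed molecules of the two sides at ωB97M-V/def2-TZVP//B3LYP-D3(BJ)/def2-SVP in the gas phase. The blind forecast of -30.0 kcal/mol for the reaction energy in electronic energy between the separate, relaxed molecules of the two sides at ωB97M-V/def2-TZVP//B3LYP-D3(BJ)/def2-SVP in the gas phase came out 1.8 kcal/mol too high, which counts as a hit.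

The same saddle point can be quoted in further kinds of energy. With vibrations in their ground state included, going from electronic energy to electronic energy with zero-point energy at B3LYP-D3(BJ)/def2-SVP in the gas phase raises the barrier, counted from the separated molecules, by 1.8 kcal/mol. The enthalpy of activation is the difference in heat content between the saddle point and the starting molecules, thermal contributions included. In that quantity the computed value is a 12.4 kcal/mol barrier in enthalpy above the separated molecules at ωB97M-V/def2-TZVP//B3LYP-D3(BJ)/def2-SVP in the gas phase. One step further, going from electronic energy to free energy (harmonic, 1 atm) at B3LYP-D3(BJ)/def2-SVP in the gas phase raises the barrier, counted from the separated molecules, by 15.2 kcal/mol. With the low modes treated after Grimme, the result is a 26.8 kcal/mol barrier in free energy (low modes after Grimme, 1 atm) above the separated molecules at ωB97M-V/def2-TZVP//B3LYP-D3(BJ)/def2-SVP in the gas phase. Changing the standard state as well leaves a 25.0 kcal/mol barrier in free energy (low modes after Grimme, 1 M) above the separated molecules at ωB97M-V/def2-TZVP//B3LYP-D3(BJ)/def2-SVP in the gas phase.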